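`Oc1ccc([C:5]([O:3][CH2:6][CH:1]=[CH2:4])=[CH2:8])cc1`

Let us write the bonds on the board. C8-C4 forms and O3-C6 breaks; those are the two sigma events. Around them, C5-O3 rises to a double bond and C6-C1 rises to a double bond, while C8-C5 drops to a single bond and C1-C4 drops to a single bond. The starting material is `Oc1ccc([C:5]([O:3][CH2:6][CH:1]=[CH2:4])=[CH2:8])cc1`, an allyl ether of an enol whose carbon C5 also carries the hydroxyphenyl ring. The product is `Oc1ccc([C:5](=[O:3])[CH2:8][CH2:4][CH:1]=[CH2:6])cc1`, a ketone with a butenyl chain on the carbonyl carbon. We read the whole change as `Oc1ccc([C:5]([O:3][CH2:6][CH:1]=[CH2:4])=[CH2:8])cc1>>Oc1ccc([C:5](=[O:3])[CH2:8][CH2:4][CH:1]=[CH2:6])cc1`.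

At the saddle point the reacting atoms O3, C6, C1, C4, C8 and C5 form a ring of six atoms, and the optimised structure has it as a boat. That saddle point and the minima on both sides of it were located at B3LYP-D3(BJ)/def2-SVP in the gas phase. Every further level we bring in is a single point on those geometries.

What we want to know is this. How high is the climb from the ether to this boat? And by how much does the answer differ when the same structures are handed to another level?

Before any energy goes on the board, we fix our convention: barriers are counted from the reactant at its lowest located minimum; unless something else is named they are given in electronic energy, in the gas phase, at B3LYP-D3(BJ)/def2-SVP.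

We take the shifts in the order of the two further levels. For the hybrid with the triple-zeta basis, set against B3LYP-D3(BJ)/def2-SVP, PBE0-D3(BJ)/def2-TZVP//B3LYP-D3(BJ)/def2-SVP raises the barrier, counted from the reactant at its lowest located minimum, by 2.1 kcal/mol, both in electronic energy in the gas phase. For the range-separated level with that same basis, set against B3LYP-D3(BJ)/def2-SVP, ωB97M-V/def2-TZVP//B3LYP-D3(BJ)/def2-SVP raises the barrier, counted from the reactant at its lowest located minimum, by 6.0 kcal/mol, both in electronic energy in the gas phase.

Now we write the heights themselves underneath, keeping that order of levels: the barrier in electronic energy above the reactant at its lowest located minimum in the gas phase, always with the saddle point and the minima on both sides as optimised at B3LYP-D3(BJ)/def2-SVP, comes to 27.7 kcal/mol at B3LYP-D3(BJ)/def2-SVP, 29.8 kcal/mol at PBE0-D3(BJ)/def2-TZVP and 33.7 kcal/mol at ωB97M-V/def2-TZVP.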